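In `C=[C:1](N)/[C:2](N)=[C:8](/C)[O:9]C>>C=[C:1](N)[O:9]C.C[C:8]#[C:2]N`, which bonds have to be made and broken, and how high is the barrier to doing it?

A carbon-oxygen bond forms, a carbon-carbon bond breaks, a carbon-oxygen bond breaks and a carbon-carbon double bond becomes a triple bond: this step and the other members of its class, steps that start from one molecule, taken from a public data set and computed anew, share this pattern of bonds. Of a structure only the changing bonds, and which of them have an atom in common, decide on membership; 10 non-hydrogen atoms is the largest member's size.

The bond to be made is C1-O9, and the bonds to be broken are C2-C1 and C8-O9. The reactant `C=[C:1](N)/[C:2](N)=[C:8](/C)[O:9]C` is an open-chain diene whose four carbons run in a row: the methylene end, C1, C2 and C8. C2-C1 is the single bond that joins its two double bonds, one from the methylene carbon to C1, the other from C2 to C8. C1 and C2 each carry an amino group. C8 carries a methyl group and a methoxy group, attached through O9. The methoxy group leaves C8 and becomes attached to C1 through the same oxygen. At the saddle point the reacting atoms C1, C2, C8 and O9 form a ring of four atoms. One molecule gives two. In `C=[C:1](N)[O:9]C`, C1 now bears the methoxy group where C2 was attached. The second product, `C[C:8]#[C:2]N`, is an alkyne: C8-C2 rises to a triple bond, with the amino group on C2 and the methyl group on C8.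

Barriers from the minimum at the reactant end of the path, in electronic energy, in the gas phase, on geometries optimised at B3LYP-D3(BJ)/def2-SVP. The barrier of this step: 91.5 kcal/mol at B3LYP-D3(BJ)/def2-SVP; 95.1 kcal/mol at ωB97M-V/def2-TZVP; the move, +3.6 kcal/mol. Among the 87 steps of its class computed alike the median move is +0.3 kcal/mol; between -4.0 kcal/mol and +4.1 kcal/mol lie eight of ten: this step lies inside that span. The class's median move, +0.3 kcal/mol, is small: what counts on a next step of this class computed alike is the allowance: the barrier at B3LYP-D3(BJ)/def2-SVP with the median added came within 4.3 kcal/mol of the barrier at ωB97M-V/def2-TZVP in eight of ten or more of these steps. Taken as it is, this step's barrier at B3LYP-D3(BJ)/def2-SVP misses the one at ωB97M-V/def2-TZVP by 3.6 kcal/mol; adding the median gives 91.8 kcal/mol and leaves 3.3 kcal/mol: within the allowance. This step is one of the 87 steps counted.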